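`CC[N+:5](=[CH2:8])[O-:6].C[C:3](C)=[CH:9]CC#N`

What happens to the barrier of this nitrone cycloaddition when the group on C9 of the alkene is changed?

Start with what is drawn. Here is the cyanomethyl member: `CC[N+:5](=[CH2:8])[O-:6].C[C:3](C)=[CH:9]CC#N>>CC[N:5]1[CH2:8][C@@H:9](CC#N)[C:3](C)(C)[O:6]1`. The nitrone `[CH2:8]=[N+:5]([O-:6])CC` is shared by all four members. Its N5 carries an ethyl group and a formal positive charge, O6 carries the formal negative charge, and C8 is a methylene end. The alkene has two methyl groups on C3, while C9 carries one hydrogen and the group that varies. The four alkenes are `CC(C)=CCC#N` for the cyanomethyl member, `CC(C)=CC(F)F` for the difluoromethyl member, `CCC=C(C)C` for the ethyl member and `CC(C)=CC(F)(F)F` for the trifluoromethyl member.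

In every member two bonds form: C8-C9 and O6-C3. C9-C3 drops to a single bond, C8-N5 drops to a single bond, and the product holds a ring of five atoms: N5, C8, C9, C3 and O6. The varying group therefore sits directly on a reacting atom, the carbon that meets C8.

As drawn, the four groups fall into two pairs. In the difluoromethyl and trifluoromethyl members, the carbon attached to C9 bears fluorine atoms, two in one and three in the other. In the cyanomethyl and ethyl members, the atom attached to C9 is a methylene carbon, and that methylene carries a cyano group in one and a methyl group in the other.

What might one expect from these structures alone? The forecaster reasoned that the filled orbital of the nitrone would mainly meet the empty orbital of the alkene. It thought that the two methyl groups on C3 would slow the addition and that a pulling group on C9 would counteract them by lowering that empty orbital. The trifluoromethyl group was expected to pull hardest, and the difluoromethyl group was expected to come next with one fluorine fewer. The forecaster judged that the cyano group would pull on C9 in a muted way, because it would stand one carbon out. The forecaster argued that the ethyl group would be a weak donor and would leave the alkene least matched to the nitrone. Barriers were expected to rise in the order trifluoromethyl, difluoromethyl, cyanomethyl, ethyl.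

Now the calculation. Before any energy, one convention: unless something else is named, barriers are counted from the separated molecules and given in electronic energy, in the gas phase, at ωB97M-V/def2-TZVP//B3LYP-D3(BJ)/def2-SVP. The members are compared by their exo transition states, and the endo ones are left out. On the barrier heights, the blind forecast that the barriers would rise in the order the trifluoromethyl member, the difluoromethyl member, the cyanomethyl member and the ethyl member holds as far as the calculation tells them apart: in rising order of the barrier in electronic energy above the separated molecules at ωB97M-V/def2-TZVP//B3LYP-D3(BJ)/def2-SVP in the gas phase: the trifluoromethyl member, 10.8 kcal/mol, and the difluoromethyl member, 11.1 kcal/mol, about the same; the cyanomethyl member, 12.3 kcal/mol; the ethyl member, 14.3 kcal/mol. Between them the four members cover a range of 3.5 kcal/mol between the lowest and the highest value of the barrier in electronic energy above the separated molecules at ωB97M-V/def2-TZVP//B3LYP-D3(BJ)/def2-SVP in the gas phase in the series.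

What about the overall step? In the calculation, in rising order of the reaction energy in electronic energy between the separate, relaxed molecules of the two sides at ωB97M-V/def2-TZVP//B3LYP-D3(BJ)/def2-SVP in the gas phase: the trifluoromethyl member, -37.5 kcal/mol, and the cyanomethyl member, -37.3 kcal/mol, and the difluoromethyl member, -36.8 kcal/mol, about the same; the ethyl member, -35.3 kcal/mol.

Next, look at the two new bonds at the saddle point. Bond orders are Wiberg bond orders in the IAO basis, at B3LYP-D3(BJ)/def2-SVP. The transition state is early in all four members. One number for how evenly the bonds form is the synchronicity, and the calculation has a synchronicity of 1.00 at the transition state of the trifluoromethyl member and a synchronicity of 0.96 at the transition state of the difluoromethyl member. Beside these stand a synchronicity of 0.93 at the transition state of the cyanomethyl member and a synchronicity of 0.90 at the transition state of the ethyl member. Bond by bond, at the transition state of the trifluoromethyl member, C8-C9 and O6-C3 are about equally far along: on average the two forming bonds stand at 37% of their change in bond order at the transition state of the trifluoromethyl member. C8-C9 and O6-C3 are about equally far along at the transition state of the cyanomethyl member, and at the transition state of the difluoromethyl member, C8-C9 and O6-C3 are about equally far along. C8-C9 has covered 39% of the way to its product bond order at the transition state of the ethyl member, and O6-C3 has covered 32% of the way to its product bond order.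

The remaining quantity is a length. In the optimised structures, in rising order of the length of O6-C3 at the transition state: the trifluoromethyl member, 2.10 Å; the cyanomethyl member, 2.14 Å, and the difluoromethyl member, 2.15 Å, about the same; the ethyl member, 2.19 Å.

Does the barrier go along with that distance?

Among the four members, in every pair that differs in both, the lower barrier in electronic energy above the separated molecules at ωB97M-V/def2-TZVP//B3LYP-D3(BJ)/def2-SVP in the gas phase goes with the shorter O6-C3 distance at the transition state; in one further pair the barrier differs though that distance does not.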